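`C1CC([C@H:3]2[CH:2]=[CH:6][CH2:1][N:9]=[N:8]2)C1>>C1CC(/[CH:3]=[CH:2]\[CH:6]=[CH2:1])C1.[N:8]#[N:9]` and `c1cc([C@@H:3]2[CH:2]=[CH:6][CH2:1][N:9]=[N:8]2)co1>>c1cc(/[CH:3]=[CH:2]\[CH:6]=[CH2:1])co1.[N:8]#[N:9]`

Read from left to right, both reactions drawn here are of one class: each is a retro-Diels-Alder loss of dinitrogen from a 3,6-dihydropyridazine to a diene.

Both the cyclobutyl member and the 3-furyl member start from one kind of six-membered ring, built from four carbons and two adjacent nitrogens, with a double bond between the nitrogens and a second double bond between two of the carbons. Going round this ring, N8 is bonded to C3, C3 to C2, C2 to C6 by the carbon-carbon double bond, C6 to the methylene carbon C1, C1 to N9, and N9 back to N8 by the nitrogen-nitrogen double bond. In both members, C3-N8 and C1-N9 break, and no bond forms between atoms that were unbonded. C3-C2 rises to a double bond, C6-C1 rises to a double bond, C2-C6 drops to a single bond, and N9-N8 rises to a triple bond. The one group that is changed stands on C3, an atom of the breaking bond C3-N8: in the cyclobutyl member it is a saturated four-membered carbon ring, and in the 3-furyl member a five-membered ring of four carbons and one oxygen. The products are dinitrogen, made of N8 and N9, and an open-chain diene running from C3 to the methylene end at C1, with the group still on C3.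

The two barriers have one kind of zero: the reactant at its lowest located minimum; the geometries come from the gas phase for both media; all barriers here are electronic energies from one level, B3LYP-D3(BJ)/def2-SVP; two barriers that lie 1.0 kcal/mol or less apart count as too close to call.

The cyclobutyl member's barrier stands at 11.9 kcal/mol and the 3-furyl member's at 8.5 kcal/mol in the gas phase: the two lie 3.4 kcal/mol apart, and the 3-furyl member has the lower barrier.

In a conductor-like polarizable continuum model of toluene the calculation gives 12.9 kcal/mol for the cyclobutyl member and 9.8 kcal/mol for the 3-furyl member: the two lie 3.1 kcal/mol apart, and the 3-furyl member has the lower barrier.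

Going from the gas phase to the conductor-like model of toluene, the barrier of the cyclobutyl member moves by +1.0 kcal/mol, that of the 3-furyl member by +1.3 kcal/mol: the gap (the 3-furyl member's barrier less the cyclobutyl member's) goes from -3.4 kcal/mol to -3.1 kcal/mol and so moves by 0.3 kcal/mol.

Taking the counted pairs of the class together, 315 pairs of 253 reactions, a barrier's move has a median size of 1.1 kcal/mol, a gap's move one of 0.2 kcal/mol, and eight of ten gaps move by no more than 0.4 kcal/mol; where the gap is called in the gas phase, in 144 pairs, the order holds in the conductor-like model of toluene in 127, turns in none and is too close to call in 17; the count holds this pair too.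

Turning to a further pair of the class, the gap in the gas phase stands for the gap in the conductor-like model of toluene, give or take 0.4 kcal/mol in eight cases of ten; against a gap's 0.2 kcal/mol, a barrier's own median move is 1.1 kcal/mol: twice as much or more; these numbers leave aside how near the continuum model comes to the truth.

For this pair the gap's move is 0.3 kcal/mol: within the 0.4 kcal/mol of eight in ten; and the order stands: the lower barrier is the 3-furyl member's in the gas phase and in the conductor-like model of toluene.

How often such an estimate holds was counted on some computed cases of the class; for further cases it may hold less often.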